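`CS[C:5](=[S:1])[O:4][C@@H:8](C(F)(F)F)[CH2:2]C=O`

A: Start with the groups. C8 bears a trifluoromethyl group and O4. O4 is bonded to C5, which carries a methylthio group and the thiocarbonyl sulfur S1. C2 sits next to C8 and bears a formyl group and H2.

B: Write out the step.

A: As drawn: `CS[C:5](=[S:1])[O:4][C@@H:8](C(F)(F)F)[CH2:2]C=O>>CS[C:5]([SH:1])=[O:4].O=C/[CH:2]=[CH:8]/C(F)(F)F`

The step drawn here, read from left to right, is a Chugaev elimination.

B: Which bonds must change?

A: H2-S1 forms, while H2-C2 and C8-O4 break. C2-C8 rises to a double bond, O4-C5 rises to a double bond, and C5-S1 drops to a single bond. The atoms S1, C5, O4, C8, C2 and H2 form a ring of six atoms at the transition state.

B: What would one expect from the structures alone?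

A: The forecaster reasoned that the formyl group on C2 would make H2 acidic, so hydrogen transfer to S1 could run ahead of the carbon-oxygen cleavage. The forecaster reasoned that the trifluoromethyl group on C8 would discourage positive charge there, so C8-O4 should wait for the hydrogen. H2-S1 should therefore change before C8-O4. Both changes were expected to pass across one saddle with no intermediate, so the path should have a single stage. The transition state should sit about midway. The forecaster expected the formyl group to lower the barrier and the trifluoromethyl group to raise it, with the two roughly cancelling.

B: Then follow the path. What are the conventions?

A: Unless the sentence names something else, read every energy as electronic energy at B3LYP-D3(BJ)/def2-SVP in the gas phase and every barrier as measured from the minimum at the reactant end of the path. The charges are IAO charges and the bond orders are of Wiberg's kind, in the IAO basis.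

B: Where does the transition state lie?

A: The transition state lies at 58% of the stretch of the path in which the bonds change. With H2-S1, H2-C2 and C8-O4 in view, 58% of the way along the stretch of the path in which the bonds change, the electronic energy at B3LYP-D3(BJ)/def2-SVP in the gas phase lies 35.5 kcal/mol above the minimum at the reactant end of the path; H2-S1 measures 1.67 Å (bond order 0.45), H2-C2 measures 1.34 Å (0.45), C8-O4 measures 1.89 Å (0.43). The blind forecast that the transition state would be central holds: at the transition state the three forming and breaking bonds stand, on average, at 51% of their change in bond order; under 40% counts as early and over 60% as late, so it is central; the per cent of the stretch measures something else, the place on the way.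

B: Do the bonds change together or one after the other?

A: The blind forecast that H2-S1 would change before C8-O4 along the path does not hold: along the path C8-O4 and H2-S1 change together. Bond by bond, C8-O4 has made half of its change by 57% of the stretch of the path in which the bonds change, H2-C2 has made half of its change by 58% of that stretch and H2-S1 has made half of its change by 59% of that stretch.

B: How many stages does the path have?

A: The blind forecast that the path would run in one stage holds: the path has a single stage.

B: How high is the climb?

A: The calculation arrives at a barrier that comes to 42.3 kcal/mol in electronic energy above the minimum at the reactant end of the path at ωB97M-V/def2-TZVP//B3LYP-D3(BJ)/def2-SVP in the gas phase. The path itself carries a barrier that comes to 35.5 kcal/mol in electronic energy above the minimum at the reactant end of the path at B3LYP-D3(BJ)/def2-SVP in the gas phase. The blind forecast of 33.0 kcal/mol for the barrier in electronic energy above the minimum at the reactant end of the path at B3LYP-D3(BJ)/def2-SVP in the gas phase turned out 2.5 kcal/mol too low.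

B: What remains of H2-C2 and C8-O4 on the far side of the saddle?

A: On H2-S1, H2-C2 and C8-O4 once more, 97% of the way along the stretch of the path in which the bonds change, the electronic energy at B3LYP-D3(BJ)/def2-SVP in the gas phase lies 20.0 kcal/mol above the minimum at the reactant end of the path; H2-S1 measures 1.35 Å (bond order 0.92), H2-C2 measures 1.99 Å (0.05), C8-O4 measures 2.18 Å (0.10). At 97% of that stretch the path is not yet at its end: the energy there lies 18.8 kcal/mol above the minimum at the product end of the path. The calculation puts the step at a 1.2 kcal/mol reaction energy in electronic energy between the minima at the two ends of the path at B3LYP-D3(BJ)/def2-SVP in the gas phase.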